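The forecaster saw the structures alone, along with the bonds that change, the level and the medium, and saw no number of the calculation. The drawing is this: `C1COC([C:2](/[CH:7]=[CH:3]\[CH3:1])=[O:6])O1>>C1COC(/[C:2](=[CH:7]/[CH:3]=[CH2:1])[OH:6])O1`.

As drawn, from left to right, this step is a [1,5] sigmatropic shift of hydrogen from a methyl group, cis to the carbonyl group, to the oxygen of an enone or enal, giving a dienol.

On the left, C1 is a methyl carbon that bears H1 and is joined to C3. C3 is double-bonded to C7, C7 is joined to C2, and C2 carries the carbonyl oxygen O6 as well as one carbon of a five-membered ring with two oxygens. In the step H1-C1 breaks and H1-O6 forms. C1-C3 and C7-C2 each rise to a double bond, while C3-C7 and C2-O6 each drop to a single bond. On the right stands the dienol, with a hydroxyl on C2.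

What might a reader of these structures make of the step? The forecaster reasoned that the moving hydrogen would have to pass through a bent, partially bonded arrangement with little help from polarity. The forecaster judged the ring on C2 a spectator that should change this very little. The forecaster thought the dienol should be less stable than the enone because a strong carbon-oxygen double bond would be traded for a carbon-carbon double bond and a hydroxyl. The forecaster expected the transition state to be displaced toward the product as a result. The breaking H1-C1 bond should already be stretched, and the forming H1-O6 bond should already be fairly short. The forecaster guessed a figure for the barrier and one for each of these two distances, and it judged the transition state late.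

How high is the climb? Here the level is ωB97X-D/def2-SVP//B3LYP-D3(BJ)/def2-SVP in the gas phase, energies are told in electronic energy and a barrier is measured from the reactant at its lowest located minimum, save where something else is named. In the calculation, level after level on the same structures (the saddle point and the minima on both sides, from B3LYP-D3(BJ)/def2-SVP), the barrier in electronic energy above the reactant at its lowest located minimum in the gas phase reads 27.2 kcal/mol at B3LYP-D3(BJ)/def2-SVP, 30.9 kcal/mol at B3LYP-D3(BJ)/6-31G(d), 28.3 kcal/mol at B3LYP-D3(BJ)/def2-TZVP, 29.4 kcal/mol at M06-2X/6-311+G(d,p) and 29.4 kcal/mol at ωB97X-D/def2-SVP. The blind forecast of 40.0 kcal/mol for the barrier in electronic energy above the reactant at its lowest located minimum at ωB97X-D/def2-SVP//B3LYP-D3(BJ)/def2-SVP in the gas phase was 10.6 kcal/mol too high.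

Where do the two ends of the step lie? Beside the barrier stands a reaction energy that comes to 6.4 kcal/mol between the reactant and the product, each at its lowest located minimum, in electronic energy at ωB97X-D/def2-SVP//B3LYP-D3(BJ)/def2-SVP in the gas phase.

How far does H1 move from its carbon? The path opens with an H1-C1 distance of 1.09 Å at the reactant end of the path. On the way to the oxygen the calculation has an H1-C1 distance of 1.39 Å at the transition state; the forecast of 1.42 Å for H1-C1 was 0.03 Å too long, which counts as a hit.

And the oxygen side of the hydrogen? The optimised structure has an H1-O6 distance of 1.26 Å. The forecast of 1.22 Å for H1-O6 was 0.04 Å too short, which counts as a hit. The path closes with an H1-O6 distance of 0.97 Å at the product end of the path.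

What happens to the charges around the moving hydrogen? The charges are IAO charges and the bond orders are of Wiberg's kind, in the IAO basis, at B3LYP-D3(BJ)/def2-SVP. H1 carries a charge of 0.17 e on H1 at the reactant end of the path, and then a charge of 0.27 e on H1 at the transition state. The carbon it comes from has a charge of -0.40 e on C1 at the reactant end of the path, and then a charge of -0.45 e on C1 at the transition state. The oxygen it goes to has a charge of -0.42 e on O6 at the reactant end of the path, and then a charge of -0.44 e on O6 at the transition state.

How far have the bonds come at the saddle point? Around the hydrogen the calculation has a bond order of 0.41 for H1-O6 and a bond order of 0.44 for H1-C1. The carbon chain shows a bond order of 1.40 for C1-C3 and a bond order of 1.41 for C3-C7. Toward the oxygen stand a bond order of 1.37 for C7-C2 and a bond order of 1.40 for C2-O6. H1-O6 stands at 50% of its change in bond order, and H1-C1 stands at 55% of its change in bond order. On average the two forming and breaking bonds stand at 52% of their change in bond order. Along the path the bonds change in one stage. The blind forecast that the transition state would be late does not hold: this is a central transition state.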